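`Cn1cc(OC(F)(F)F)[n:7][c:4]1[N:8]=[N+:9]=[N-:6]>>Cn1cc(OC(F)(F)F)[n:7]2[c:4]1[n:8][n:9][n:6]2`

`COc1cn(C)[c:4]([N:8]=[N+:9]=[N-:6])[n:7]1>>COc1cn(C)[c:4]2[n:8][n:9][n:6][n:7]12`

Read from left to right, both reactions drawn here are of one class: each is an azide-tetrazole ring closure.

Notes to self: start with the shared core. Each starting molecule is an imidazole ring with a methyl group on one ring nitrogen and an azide chain on C4, the ring carbon between the two ring nitrogens. The chain runs N8, N9, N6, with N8 bonded to C4 and N6 at the free end. N7 is the ring nitrogen that carries no methyl group, and it is bonded directly to C4. In both reactions the chain end closes onto the ring: N7-N6 forms, and no bond breaks as drawn. C4-N8 gains double-bond character. Now the one changed group. The trifluoromethoxy member has a trifluoromethoxy group where the methoxy member has a methoxy group. In each, the group is attached through its oxygen to the ring carbon bonded to N7. It stands next to an atom that gains a bond, and on neither end of that bond. Each product has two five-membered rings sharing an edge: the imidazole ring and a new tetrazole ring of four nitrogens and one carbon. C4 and N7 are the two atoms common to both rings.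

Each structure is the one optimised at B3LYP-D3(BJ)/def2-SVP, whatever the level of its energy; which barrier is the lower is said only for gaps over 1.0 kcal/mol; either member's barrier starts from the reactant at its lowest located minimum; the numbers compared are electronic energies in the gas phase.

At B3LYP/def2-SVP one finds a barrier of 29.6 kcal/mol for the trifluoromethoxy member and of 28.5 kcal/mol for the methoxy member, a gap of 1.1 kcal/mol with the methoxy member as the lower.

At B3LYP-D3(BJ)/def2-SVP the barrier is 28.9 kcal/mol for the trifluoromethoxy member and 27.6 kcal/mol for the methoxy member; the gap is 1.3 kcal/mol, and the lower barrier is the methoxy member's.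

Set against B3LYP/def2-SVP, B3LYP-D3(BJ)/def2-SVP moves the trifluoromethoxy member's barrier by -0.7 kcal/mol and the methoxy member's by -0.9 kcal/mol; taken as the methoxy member's barrier less the trifluoromethoxy member's, the gap is -1.1 kcal/mol at B3LYP/def2-SVP and -1.3 kcal/mol at B3LYP-D3(BJ)/def2-SVP, a move of 0.2 kcal/mol.

With 442 pairs of 386 reactions of this class counted, a barrier's move has a median size of 0.6 kcal/mol, a gap's move one of 0.1 kcal/mol, and eight of ten gaps move by no more than 0.1 kcal/mol; counted over the 89 pairs whose gap is called at B3LYP/def2-SVP: the same order at B3LYP-D3(BJ)/def2-SVP in 82, the other order in none, too close to call in 7; the count takes in this pair too.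

For a further pair of this class, the gap at B3LYP/def2-SVP carries over to B3LYP-D3(BJ)/def2-SVP as it is, within 0.1 kcal/mol in eight cases of ten; the barriers themselves move at least twice as far: 0.6 kcal/mol in the median against 0.1 kcal/mol; these numbers leave aside how near either level comes to the truth.

This pair's gap moves by 0.2 kcal/mol, beyond the allowance of 0.1 kcal/mol; and the order stands: the lower barrier is the methoxy member's at B3LYP/def2-SVP and at B3LYP-D3(BJ)/def2-SVP.

How often such an estimate holds was counted on some computed cases of the class; for further cases it may hold less often.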